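Which bonds change in the step `Br[C:4]#[N+:7][O-:1].O=C/[CH:9]=[CH:8]/c1ccco1>>O=C[C@@H:9]1[O:1][N:7]=[C:4](Br)[C@H:8]1c1ccco1`, and how high is its barrier?

The ring in which the bonds change has five atoms at the saddle point: C4, N7, O1, C9 and C8. One molecule, `[O-:1][N+:7]#[C:4]Br`, supplies three of them as a chain. C4 carries the bromine and is triply bonded to N7 as drawn, and N7 is singly bonded to O1, with a formal positive charge on N7 and a formal negative charge on O1. The other molecule, `O=C/[CH:9]=[CH:8]/c1ccco1`, supplies the remaining two, C8 and C9, which share a carbon-carbon double bond. C9 carries the formyl group, C8 carries the furan ring at the ring carbon next to the furan oxygen, and each of them bears one hydrogen. The formyl group and the furan ring lie on opposite sides of the double bond as drawn.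

Each end of the chain meets one end of the double bond. C4 joins C8, so C4-C8 forms and links the carbon bearing bromine to the carbon bearing the furan ring. O1 joins C9, so O1-C9 forms and places an oxygen on the carbon bearing the formyl group. That makes two bonds that form. C4-N7 drops to a double bond, and C8-C9 drops to a single bond. The product `O=C[C@@H:9]1[O:1][N:7]=[C:4](Br)[C@H:8]1c1ccco1` is drawn as a five-membered ring of O1, N7, C4, C8 and C9, with its one double bond between C4 and N7 and no formal charge left on N7 or O1. No atom leaves: the bromine stays on C4, the formyl group on C9 and the furan ring on C8. The furan ring and the formyl group are drawn unchanged on both sides of the arrow.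

No structure was relaxed in a solvent: each number there rests on single points at the gas-phase geometries and is set against the gas phase; energies are electronic, at B3LYP-D3(BJ)/def2-SVP, the barrier counted from the complex of the two partners; 0.5 kcal/mol or less counts as about the same. The calculation gives this step a barrier of 11.4 kcal/mol in the gas phase. With the conductor-like model, acetonitrile raises the barrier by 1.4 kcal/mol; toluene raises it by 0.7 kcal/mol. With SMD, acetonitrile raises the barrier by 0.9 kcal/mol; toluene raises it by 0.8 kcal/mol. Which of the two continuum models is used, the conductor-like one or SMD, moves the barrier by no more than 0.5 kcal/mol for either solvent. The charges are IAO charges. The labelled atoms are C4, N7 and O1 of the bromine-bearing chain and C8 and C9 of the double bond as drawn; at them C4-C8 and O1-C9 form, C4-N7 drops to a double bond and C8-C9 drops to a single bond. At the transition state the labelled atoms bear 0.27 e less charge, signs aside, than at the reactant end of the path. In every 100 steps computed alike whose labelled atoms bear over 0.10 e less charge, signs aside, at the transition state, acetonitrile in the conductor-like model lowers the barrier in 30, raises it in 35 and leaves it about the same in 35: this step belongs to the 35 with the higher barrier; in SMD acetonitrile raises this step's barrier.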